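Let us start with what the drawing shows. In `CC[C:4](C)=[N+:1]=[N-:6]` the carbon C4 carries an ethyl group and a methyl group and is double-bonded to N1, which bears the formal positive charge; the terminal N6 bears the negative one. In `C[C:8]#[C:7]Br` the triple bond C7-C8 has a bromine on C7 and a methyl group on C8.

We join the ends as in `CC[C:4](C)=[N+:1]=[N-:6].C[C:8]#[C:7]Br>>CC[C@@:4]1(C)[N:1]=[N:6][C:8](C)=[C:7]1Br`. C4-C7 forms and N6-C8 forms, so the bromine-bearing carbon ends up next to the carbon with the ethyl and methyl groups, and the methyl-bearing carbon ends up on nitrogen. C4-N1 drops to a single bond, and C7-C8 drops to a double bond. The product `CC[C@@:4]1(C)[N:1]=[N:6][C:8](C)=[C:7]1Br` is a five-membered ring as drawn, and C4 is now a stereocentre. At the saddle point, the reacting atoms form a ring of five atoms.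

The saddle point and the minima on both sides are optimised at B3LYP-D3(BJ)/def2-SVP, and every other level is a single point on those geometries. What we want to know is this: how high is the barrier at the geometry's own level, and what do the other levels say of the same structures? Our convention, written in the corner of the board: unless something else is named, an energy here is an electronic energy at B3LYP-D3(BJ)/def2-SVP in the gas phase, and a barrier is counted from the separated molecules.

For the geometry's own level we write down a barrier of 6.4 kcal/mol in electronic energy above the separated molecules at B3LYP-D3(BJ)/def2-SVP in the gas phase. Beside it on the board stands a barrier of 15.6 kcal/mol in electronic energy above the separated molecules at B3LYP/def2-SVP//B3LYP-D3(BJ)/def2-SVP in the gas phase. Below that we put a barrier of 5.1 kcal/mol in electronic energy above the separated molecules at B3LYP-D3(BJ)/6-31G(d)//B3LYP-D3(BJ)/def2-SVP in the gas phase. Then we have a barrier of 11.6 kcal/mol in electronic energy above the separated molecules at M06-2X/def2-TZVP//B3LYP-D3(BJ)/def2-SVP in the gas phase. The remaining entry in this column is a barrier of 8.3 kcal/mol in electronic energy above the separated molecules at PBE0-D3(BJ)/def2-TZVP//B3LYP-D3(BJ)/def2-SVP in the gas phase.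

Now the reaction energies, in the same order. We begin with a -63.3 kcal/mol reaction energy in electronic energy between the separate, relaxed molecules of the two sides at B3LYP-D3(BJ)/def2-SVP in the gas phase. The next entry is a -53.4 kcal/mol reaction energy in electronic energy between the separate, relaxed molecules of the two sides at B3LYP/def2-SVP//B3LYP-D3(BJ)/def2-SVP in the gas phase. Then comes a -67.2 kcal/mol reaction energy in electronic energy between the separate, relaxed molecules of the two sides at B3LYP-D3(BJ)/6-31G(d)//B3LYP-D3(BJ)/def2-SVP in the gas phase. Under that we note a -61.2 kcal/mol reaction energy in electronic energy between the separate, relaxed molecules of the two sides at M06-2X/def2-TZVP//B3LYP-D3(BJ)/def2-SVP in the gas phase. The column closes with a -68.0 kcal/mol reaction energy in electronic energy between the separate, relaxed molecules of the two sides at PBE0-D3(BJ)/def2-TZVP//B3LYP-D3(BJ)/def2-SVP in the gas phase.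

How far does each barrier stand from that of the geometry's own level? In electronic energy in the gas phase, the change from B3LYP-D3(BJ)/def2-SVP to B3LYP/def2-SVP//B3LYP-D3(BJ)/def2-SVP raises the barrier, counted from the separated molecules, by 9.3 kcal/mol. In electronic energy in the gas phase, the change from B3LYP-D3(BJ)/def2-SVP to B3LYP-D3(BJ)/6-31G(d)//B3LYP-D3(BJ)/def2-SVP lowers the barrier, counted from the separated molecules, by 1.3 kcal/mol. In electronic energy in the gas phase, the change from B3LYP-D3(BJ)/def2-SVP to M06-2X/def2-TZVP//B3LYP-D3(BJ)/def2-SVP raises the barrier, counted from the separated molecules, by 5.3 kcal/mol. In electronic energy in the gas phase, the change from B3LYP-D3(BJ)/def2-SVP to PBE0-D3(BJ)/def2-TZVP//B3LYP-D3(BJ)/def2-SVP raises the barrier, counted from the separated molecules, by 2.0 kcal/mol.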